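Student: How high is the barrier for this step, and what does each level of theory say about it?

Tutor: Start with the structures. The first molecule, `[H]/N=[C:8]1/C[CH:2]1[OH:3]`, is a ring of three carbons. C8 carries the imine nitrogen as a double bond outside the ring. Its ring neighbour C2 carries a hydroxyl group, O3 with H3 on it. The third ring carbon is a methylene group that takes no part. The second molecule, `O=[C:9]=[O:6]`, is carbon dioxide, with C9 between two oxygens, one of them O6.

Now read the product, `[H]/N=[C:8](/C[CH:2]=[O:3])[C:9](=O)[OH:6]`. C9-C8 forms, which puts the carboxyl carbon on the imine carbon. C8-C2 breaks, and the small ring is opened. O3-H3 breaks and O6-H3 forms, which hands the hydroxyl hydrogen to carbon dioxide and makes a carboxylic acid. C2-O3 rises to a double bond, leaving an aldehyde, and C9-O6 drops to a single bond. At the saddle point the reacting atoms C8, C2, O3, H3, O6 and C9 form a ring of six atoms.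

How high is the climb to that saddle point, and what does each level give for it? A convention comes before any energy: the level is B3LYP-D3(BJ)/def2-SVP in the gas phase and the energies are given in electronic energy, unless something else is named; a barrier is counted from the separated molecules.

The structures were optimised once, and the other levels were evaluated on them: keeping the structures of the saddle point and of the minima on both sides as B3LYP-D3(BJ)/def2-SVP gave them, the barrier in electronic energy above the separated molecules in the gas phase is 32.8 kcal/mol at B3LYP-D3(BJ)/def2-SVP, 37.3 kcal/mol at B3LYP/def2-SVP and 43.9 kcal/mol at M06-2X/def2-TZVP.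

What does the dispersion term contribute? In the calculation, at B3LYP-D3(BJ)/def2-SVP, in electronic energy, the D3(BJ) dispersion term lowers the barrier, counted from the separated molecules, by 4.6 kcal/mol.

And the remaining level against the geometry's own? Here, set against B3LYP-D3(BJ)/def2-SVP, M06-2X/def2-TZVP//B3LYP-D3(BJ)/def2-SVP raises the barrier, counted from the separated molecules, by 11.1 kcal/mol, both in electronic energy in the gas phase.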